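Student: How close can someone get to this fragmentation's barrier and transition state from the drawing alone?

Let us start with what the forecaster could see, and what not. It had the reactant `C[C:1](=[CH2:7])[C:5](C)(C)[CH:9](N)[CH2:2]O`, the two products `C[C:1]([CH3:7])=[C:5](C)C` and `N/[CH:9]=[CH:2]\O`, and the list of bonds that change. It had no energy, no length and no bond order from any calculation.

Read the drawing yourself. C7 is the methylene end of a double bond to C1. C1 is joined to C5, which bears two methyl groups, and C5 is joined to C9, the carbon with the amino group. C9 is joined to C2, which bears the hydroxyl group and H2. In the step, C7-H2 forms, H2-C2 breaks and C5-C9 breaks. The reacting atoms H2, C2, C9, C5, C1 and C7 close a ring of six atoms at the transition state.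

Now the reasoning toward the barrier. The forecaster reasoned that a fragmentation of this kind in a plain hydrocarbon would be costly, because a strong carbon-carbon single bond has to be given up. It expected three things to make the climb easier here. The forecaster thought that the heavy substitution around C5 would be relieved as C5-C9 stretched. It expected the fourfold substituted alkene among the products to be well stabilised. The forecaster argued that the lone pairs of the amino and hydroxyl groups would feed the growing double bond between C9 and C2, and that the amino group would weaken C5-C9. It also expected the step to cost energy overall.

From that last point came the geometry. The forecaster inferred that a step costing a moderate amount of energy should have its transition state midway along the path. It pictured C5-C9 as clearly stretched and expected H2 to be somewhere in the middle of its passage from C2 to C7.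

Then to the calculation, and we take the geometry before the energy. The carbon-carbon bond that is given up starts with C5-C9 measuring 1.58 Å at the reactant end of the path, and the optimised saddle point has C5-C9 measuring 2.44 Å at the transition state. The forecast of 2.20 Å for C5-C9 came out 0.24 Å too short.

The next bond to ask about is the one that releases the hydrogen. The reactant minimum shows H2-C2 measuring 1.10 Å at the reactant end of the path, and at the top of the path we find H2-C2 measuring 1.33 Å at the transition state. As to this distance, the forecast of 1.40 Å for H2-C2 came out 0.07 Å too long, which counts as a hit. On the other side of the hydrogen, H2-C2 at the transition state, 1.33 Å, is shorter than C7-H2, 1.46 Å. The saddle point carries a single imaginary frequency of 1251i cm-1, and in that motion H2-C2 makes up 50% of the stretching of the three forming and breaking bonds in the imaginary mode, while C5-C9 makes up 1% of the stretching of the three forming and breaking bonds in the imaginary mode.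

How far have the bonds come by then? A word on definitions: the charges are IAO charges and the bond orders are of Wiberg's kind, in the IAO basis. For the carbon-carbon bond, C5-C9 has made 71% of its change in bond order at the transition state, and for the bond that lets the hydrogen go, H2-C2 has made 47% of its change in bond order. For the new bond, C7-H2 has made 43% of its change in bond order. Over all of them, the three forming and breaking bonds have made 54% of their change in bond order on average. Where the saddle point lies on the path is then settled: the blind forecast that the transition state would be central holds: the saddle point is central.

The energy is left. Its convention is this: barriers are counted from the minimum at the reactant end of the path; unless something else is named they are given in electronic energy, in the gas phase, at B3LYP-D3(BJ)/def2-SVP. The two ends of the path are separated by a reaction energy in electronic energy between the minima at the two ends of the path at B3LYP-D3(BJ)/def2-SVP in the gas phase that comes to 8.6 kcal/mol. The climb to the six-membered transition state comes out as a 46.8 kcal/mol barrier in electronic energy above the minimum at the reactant end of the path at B3LYP-D3(BJ)/def2-SVP in the gas phase. The blind forecast of 44.0 kcal/mol for the barrier in electronic energy above the minimum at the reactant end of the path at B3LYP-D3(BJ)/def2-SVP in the gas phase came out 2.8 kcal/mol too low. This step's barrier is better taken from ωB97M-V/def2-TZVP, which on the same geometries gives 56.2 kcal/mol.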